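Which bonds have to be made and broken in `N#C[C:3]([CH:5]=[CH2:6])=[CH2:4].CC(=O)/[CH:1]=[CH:7]/Cl>>CC(=O)[C@@H:1]1[CH2:4][C:3](C#N)=[CH:5][CH2:6][C@H:7]1Cl`, and what does each molecule bring to them?

C6-C7 and C4-C1 are the two bonds to make, and no bond has to break. The step drawn here, read from left to right, is a Diels-Alder reaction.

Let us take the molecules one at a time. On the left stands `[CH2:6]=[CH:5][C:3](=[CH2:4])C#N`, a chain of four carbons in the order C4, C3, C5, C6, with the double bonds C3-C4 and C5-C6 joined through the single bond C3-C5. Both C4 and C6 are methylene ends. C3 bears a cyano group, and C5 bears one hydrogen. Beside it stands `CC(=O)/[CH:1]=[CH:7]/Cl`, built around the double bond C7-C1. C1 bears an acetyl group and one hydrogen, C7 bears a chlorine and one hydrogen, and the acetyl group and the chlorine are drawn trans across that double bond.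

On the right stands `CC(=O)[C@@H:1]1[CH2:4][C:3](C#N)=[CH:5][CH2:6][C@H:7]1Cl`, a single ring of six carbons in the order C1, C4, C3, C5, C6, C7. Each of C3-C4, C5-C6 and C7-C1 drops to a single bond, and C3-C5 rises to a double bond, the one double bond of the ring. C4 and C6 are now ring methylene groups. The cyano group stands on C3, and the neighbouring ring atoms C1 and C7 carry the acetyl group and the chlorine, each drawn as a stereocentre.

The energies are electronic, in the gas phase; both levels are run on one set of geometries, from B3LYP-D3(BJ)/def2-SVP; a reaction energy is the difference between the separate, relaxed molecules of the two sides. The reaction energy of this step is -47.4 kcal/mol at M06-2X/def2-TZVP, -49.5 kcal/mol at ωB97M-V/def2-TZVP: the reaction energy shifts by -2.1 kcal/mol. In this class, with 4,069 steps counted, the median shift is -2.7 kcal/mol and eight of ten fall between -4.1 kcal/mol and -1.8 kcal/mol; this step, one of those counted, lies inside that span. For a further step in this class, take 2.7 kcal/mol off its reaction energy at M06-2X/def2-TZVP to estimate the one at ωB97M-V/def2-TZVP, give or take 1.4 kcal/mol, that span's farthest reach from its median; what the margin covers is the shift's spread among the counted steps, not the error of either level. This step by the rule: -47.4 kcal/mol less 2.7 kcal/mol comes to -50.1 kcal/mol; the calculation at ωB97M-V/def2-TZVP has -49.5 kcal/mol, 0.6 kcal/mol away, inside the margin.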